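`c1ccc([C:9]#[N+:5][CH2-:2])cc1.FC(F)C[C:1]#[CH:8]>>FC(F)C[C:1]1=[CH:8][CH2:2][N:5]=[C:9]1c1ccccc1`

`[CH:9]#[N+:5][CH2-:2].FC(F)C[C:1]#[CH:8]>>FC(F)C[C:1]1=[CH:8][CH2:2][N:5]=[CH:9]1`

The two reactions shown share their class: either one, taken from left to right as drawn, is a 1,3-dipolar cycloaddition of a nitrile ylide to an alkyne.

Both reactions take the same alkyne, with C1 and C8 joined by a triple bond, a hydrogen atom on C8 and a difluoroethyl chain on C1. In each, this alkyne stands on the left-hand side beside a nitrile ylide, a three-atom chain C9, N5, C2 in which C9 is triple-bonded to N5, N5 bears a formal positive charge and the methylene carbon C2 a formal negative one. On the right-hand side of each reaction stands one neutral molecule built on a five-membered ring. Its ring atoms run C1, C8, C2, N5, C9 and back to C1. The right-hand side has two bonds that the left-hand side lacks: C9-C1 forms and C2-C8 forms. C1-C8, a triple bond on the left, is drawn as a double bond on the right, and N5 and C9, triple-bonded on the left, are double-bonded on the right. No pair of atoms bonded on the left is parted on the right. The one group that is changed stands on C9: a phenyl ring in the phenyl member, a hydrogen atom in the hydrogen member. On both sides of each reaction this group is attached to C9 itself, an atom at which a new bond forms; on the right-hand side that atom is the ring carbon between N5 and C1.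

Neither the kind of energy nor the medium changes: each number is an electronic reaction energy in the gas phase; for both members the reaction energy is taken between the separate, relaxed molecules of the two sides, right-hand side less left-hand side; the same structures, those optimised at B3LYP-D3(BJ)/def2-SVP, are used at both levels; two reaction energies within 1.0 kcal/mol of each other are too close to call; otherwise the more negative one is named as the lower.

The phenyl member has a reaction energy of -84.9 kcal/mol at B3LYP/def2-SVP, the hydrogen member one of -88.1 kcal/mol, so that the hydrogen member lies 3.2 kcal/mol lower.

The phenyl member's reaction energy at B3LYP-D3(BJ)/def2-SVP amounts to -92.6 kcal/mol, the hydrogen member's to -93.4 kcal/mol; neither is named as the lower, since 0.8 kcal/mol is too close to call.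

The difference, the hydrogen member's reaction energy less the phenyl member's, is itself a reaction energy: that of a formal exchange, the hydrogen member's reaction run forwards and the phenyl member's run backwards.

The step from B3LYP/def2-SVP to B3LYP-D3(BJ)/def2-SVP changes the reaction energy of the phenyl member by -7.7 kcal/mol and that of the hydrogen member by -5.3 kcal/mol; the difference between the two changes by 2.4 kcal/mol, from -3.2 kcal/mol to -0.8 kcal/mol.

The count for this class covers 330 pairs built from 305 reactions: 0.7 kcal/mol is the median size of a difference's change, 7.0 kcal/mol that of a reaction energy's shift; in eight pairs out of ten the change is 1.4 kcal/mol or less; a lower member can be named at B3LYP/def2-SVP in 218 pairs: at B3LYP-D3(BJ)/def2-SVP the same member is lower in 161, the other in 1, and the call is too close in 56; the pairs counted for the class include this pair.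

For one more pair from the class, no correction is applied: the difference at B3LYP/def2-SVP is taken over at B3LYP-D3(BJ)/def2-SVP, and eight times out of ten that misses by 1.4 kcal/mol or less; the lower member stays the lower in 161 of 218 pairs that can be ranked; a difference changes by 0.7 kcal/mol in the median, a reaction energy on its own shifts by 7.0 kcal/mol: at least twice as much; what is measured is the change of level, not the error of either level.

The rule, applied to this pair, misses by 2.4 kcal/mol, outside the 1.4 kcal/mol allowed; the ranking that can be given at B3LYP/def2-SVP, with the hydrogen member lower, is too close to call at B3LYP-D3(BJ)/def2-SVP.

How often such an estimate holds was counted on some computed cases of the class; for further cases it may hold less often.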